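On seeing `CCC(=O)[N-:2][N+:3](C)=[CH2:5].CC[C:8]#[CH:9]>>CCC(=O)[N:2]1[N:3](C)[CH2:5][CH:9]=[C:8]1CC`, the forecaster thought of the two ends of the dipole: N2 should be the nucleophilic end and C5 the electrophilic end. As drawn, from left to right, this step is a 1,3-dipolar cycloaddition of an azomethine imine to an alkyne. Partner A is `[CH2:5]=[N+:3](C)[N-:2]C(=O)CC`, which bears N2, N3 and C5, and partner B is `[CH:9]#[C:8]CC`, which bears C8 and C9.

What can be read off the drawing with certainty? C5 is a bare methylene joined by a double bond to N3, which carries a methyl group and a formal positive charge. N2 carries the formal negative charge and an acyl group. C8 carries an ethyl group, and C9 is the terminal carbon of the triple bond. The product, `CCC(=O)[N:2]1[C:8](CC)=[CH:9][CH2:5][N:3]1C`, holds a five-membered ring. Its two new bonds are C5-C9 and N2-C8, while C5-N3 drops to a single bond and C8-C9 drops to a double bond.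

What can be estimated from so little? The forecaster reasoned that the acyl group on N2 would spread out the negative charge. It reasoned that this would make the dipole a poorer donor. The forecaster judged the alkyne to be unactivated, and it expected a climb from the encounter complex that would not be very low. The forecaster expected C5-C9 to be the more advanced bond, since it would join the matched electrophilic and nucleophilic ends. It expected N2-C8 to lag, since that bond would join a delocalized amide nitrogen to the internal carbon bearing the ethyl group. The forecaster pictured the ring as only partly built, and it concluded that the transition state would be neither early nor late but central.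

Each of these claims needs a number, and every energy needs its terms stated: the setting, unless another is named: free energy (low modes after Grimme, 1 atm), PBE0-D3(BJ)/def2-TZVP//B3LYP-D3(BJ)/def2-SVP, the gas phase, with a barrier measured from the complex of the two partners. What does the step come to between its two ends? The calculation finds a reaction energy that comes to -50.0 kcal/mol between the minima at the two ends of the path, in free energy (low modes after Grimme, 1 atm) at PBE0-D3(BJ)/def2-TZVP//B3LYP-D3(BJ)/def2-SVP in the gas phase. That figure describes the ends of the path and leaves the climb open.

What do the frontier orbitals of the two molecules offer? The first partner has the HOMO of partner A at -6.2 eV at B3LYP-D3(BJ)/def2-SVP and the LUMO of partner A at -1.5 eV at B3LYP-D3(BJ)/def2-SVP. The second has the HOMO of partner B at -7.3 eV at B3LYP-D3(BJ)/def2-SVP and the LUMO of partner B at 1.0 eV at B3LYP-D3(BJ)/def2-SVP. Across the pair, the gap from the HOMO of partner A to the LUMO of partner B at B3LYP-D3(BJ)/def2-SVP, 7.3 eV, is larger than the gap from the HOMO of partner B to the LUMO of partner A at B3LYP-D3(BJ)/def2-SVP, 5.8 eV.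

What has to be paid to bend the two molecules, and what comes back once they interact? Split by partner, the 13.2 kcal/mol of electronic energy to distort partner A, the 9.7 kcal/mol of electronic energy to distort partner B and the electronic interaction energy of -16.2 kcal/mol between them add up to the barrier of 6.7 kcal/mol in electronic energy above the separated molecules at B3LYP-D3(BJ)/def2-SVP in the gas phase. Which climb, then, faces the complex of the two partners? The calculation arrives at a barrier that comes to 14.9 kcal/mol above the complex of the two partners, in free energy (low modes after Grimme, 1 atm) at PBE0-D3(BJ)/def2-TZVP//B3LYP-D3(BJ)/def2-SVP in the gas phase. The blind forecast of 19.0 kcal/mol for the barrier in free energy (low modes after Grimme, 1 atm) above the complex of the two partners at PBE0-D3(BJ)/def2-TZVP//B3LYP-D3(BJ)/def2-SVP in the gas phase lies 4.1 kcal/mol over the calculated value.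

Is there a single saddle point between the two ends, or a resting place on the way? The path runs in one stage, and the saddle point carries a single imaginary frequency of 379i cm-1. How far apart are the reacting atoms there? The optimised structure has C5-C9 at 2.12 Å at the transition state. The forecast of 2.15 Å for C5-C9 is 0.03 Å longer than the calculated value and counts as a hit. The same geometry has N2-C8 at 2.51 Å. The forecast of 2.45 Å for N2-C8 is 0.06 Å shorter than the calculated value and counts as a hit.

What should these distances be measured against? The finished ring has C5-C9 at 1.51 Å at the product end of the path and N2-C8 at 1.42 Å.

How much of each bond exists at the saddle point? Distances leave this open, and a second measure is needed. Charges are IAO charges and bond orders are Wiberg bond orders in the IAO basis, at B3LYP-D3(BJ)/def2-SVP. The new bonds show a C5-C9 bond order of 0.36 at the transition state and an N2-C8 bond order of 0.18. The two bonds already present in the partners show a C5-N3 bond order of 1.39 and a C9-C8 bond order of 2.52.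

How far has each new bond travelled? C5-C9 has covered 36% of the way to its product bond order, and N2-C8 has covered 17% of the way to its product bond order. And what moves in the mode that crosses the saddle? C5-C9 makes up 78% of the stretching of the two forming bonds in the imaginary mode, and N2-C8 makes up 22% of the stretching of the two forming bonds in the imaginary mode. On average the two forming bonds stand at 27% of their change in bond order at the transition state. As to the place of the saddle point along the path, the blind forecast that the transition state would be central does not hold: the transition state is early. For steps of this kind the more reliable ωB97M-V/def2-TZVP puts the reaction energy about 4 kcal/mol higher than PBE0-D3(BJ)/def2-TZVP does, which would make it about -46 kcal/mol in free energy for this step. For steps of this kind ωB97M-V/def2-TZVP puts the barrier above the complex of the two partners about 3 kcal/mol higher than PBE0-D3(BJ)/def2-TZVP does.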